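The forecaster's first thought on seeing `C[c:11]1[n:4][n:8][c:7](-c2ccc(C(=O)Nc3ccc4c(c3)CCC/C4=N\NC(N)=S)cc2)[n:6][n:10]1.C1C[CH:5]=[CH:9]1>>C[C@@:11]12[N:4]=[N:8][C@@:7](c3ccc(C(=O)Nc4ccc5c(c4)CCC/C5=N\NC(N)=S)cc3)([N:6]=[N:10]1)[C@@H:9]1CC[C@H:5]21` was that the tetrazine would act as an electron-poor four-atom diene across C11 and C7 and that the double bond between C5 and C9 would be the electron-rich partner. The reaction is a cycloaddition of an alkene to a tetrazine, as far as the bicycle that still holds nitrogen.

In the drawing, C7 bears the aryl ring with the amide group and C11 bears the methyl group. The cyclobutene is a four-membered ring with one double bond. In the product, C7-C9 and C11-C5 are new bonds, C9-C5 drops to a single bond, and N4-N8 and N6-N10 are double bonds of the bicycle.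

The forecaster expected large coefficients of the low-lying empty orbital of the tetrazine on the ring carbons. It expected the two carbon-carbon bonds to begin forming while long. The forecaster judged cyclobutene to be only moderately reactive, and it expected help from alkene carbons that pyramidalize easily. The methyl group should act as a weak donor and should slightly reduce the electrophilicity of the tetrazine. The aryl ring should offer mild acceptance and conjugation. The forecaster thought the far end of the side chain too remote to matter beyond some dispersion contact. It reasoned that no entropy penalty would enter the barrier and that dispersion attraction between the partners would lower it.

The forecaster expected the two forming bonds to be similar but unequal. It reasoned that the aryl group on C7 would be the larger neighbour and that pyramidalizing C7 would cost conjugation between that ring and the tetrazine. It thought C11 with its small methyl group more accessible. It reasoned that bonding could run ahead at C11 and that the aryl ring could stabilize the electron density and radical character developing at C7. It concluded that the asynchrony would be mild, with C11-C5 the shorter bond and C7-C9 the longer.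

The source of both geometries and energies is the neural network potential OrbMol v2. The potential was fitted to ωB97M-V with def2-TZVPD. A small network trained on like steps at the potential's target DFT level corrected both geometries and energies. Barriers are counted from the isolated molecules, as gas-phase electronic energy. For the step as drawn, the calculation arrives at an 8.4 kcal/mol barrier. The blind guess of 9.0 kcal/mol for the barrier was 0.6 kcal/mol too high. Between the two sides of the equation stands a reaction energy that comes to -29.6 kcal/mol between the isolated, relaxed molecules of both sides. The path began from one starting conformer.

The next question concerns the bonds at the transition state. GFN2-xTB yielded the Wiberg bond orders and the charges. The two new contacts carry a bond order of 0.27 for C7-C9 at the transition state and a bond order of 0.32 for C11-C5. The former alkene unit shows a bond order of 1.52 for C9-C5. The two nitrogen-nitrogen units show a bond order of 1.53 for N4-N8 and a bond order of 1.55 for N6-N10. Around C7 the ring has a bond order of 1.24 for N8-C7 and a bond order of 1.23 for C7-N6. Around C11 it has a bond order of 1.23 for C11-N4 and a bond order of 1.22 for C11-N10.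

Distances are the remaining matter. The product side supplies the reference, with C7-C9 at 1.55 Å at the product end of the path and C11-C5 at 1.54 Å in the path's last minimum. The optimised saddle-point structure has C7-C9 at 2.18 Å at the saddle. The guess of 2.30 Å for C7-C9 proved 0.12 Å too long. The same structure has C11-C5 of length 2.11 Å in the transition structure. The forecast of 2.19 Å for C11-C5 came out 0.08 Å too long.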